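`[H]/N=[C:9](\N)[O:5]/[C:7](O)=[N:3]/C`

Making C9-N3 and breaking C9-O5: what does that take in `[H]/N=[C:9](\N)[O:5]/[C:7](O)=[N:3]/C>>[H]/N=[C:9](\N)[N:3](C)[C:7](O)=[O:5]`? In this step a carbon-nitrogen bond forms, a carbon-oxygen bond breaks, a carbon-oxygen single bond becomes a double bond and a carbon-nitrogen double bond becomes a single bond; the steps of its class, steps that start from one molecule, taken from two public data sets and computed anew, all share this pattern of bonds between the same elements. Of a structure only the changing bonds, and which of them have an atom in common, decide on membership; 9 non-hydrogen atoms is the largest member's size.

What is the reactant? It is one open-chain molecule in which O5 joins two carbons, C9 and C7. C9 carries a nitrogen with one hydrogen through a double bond, an amino group through a single bond, and O5. C7 carries O5, a hydroxyl group and a double bond to N3. N3 bears a methyl group.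

Which atoms take part? C9 is joined to O5, O5 to C7 and C7 to N3, and the new bond links the two ends of that chain. At the saddle point these reacting atoms form a ring of four atoms.

What becomes of each bond? C9-N3 forms, between C9 and the nitrogen that bears the methyl group. C9-O5 breaks, so O5 stays bound to C7 alone. C7-O5 rises to a double bond, and C7-N3 drops to a single bond.

What is new in the product? N3 now has three carbon neighbours: C9, C7 and the methyl carbon. C9 now bears three nitrogens, and C7 now bears N3, a hydroxyl group and the doubly bound O5.

In this class one molecule passes through the saddle point; level, geometries and harmonic frequencies: B3LYP-D3(BJ)/def2-SVP, gas phase; both barriers count from the minimum at the reactant end of the path. To the electronic barrier is added the change in zero-point energy, the energy that a molecule's vibrations keep even at absolute zero. This step's barrier: 37.2 kcal/mol in electronic energy, 35.4 kcal/mol with zero-point energy; the correction is -1.8 kcal/mol. The class is counted over 46 steps: their median correction is -2.1 kcal/mol, and four in five of them fall between -3.1 kcal/mol and -1.1 kcal/mol; the step told here lies inside that range. An estimate for a further step of the class: its electronic barrier with 2.1 kcal/mol taken off, give or take 1.0 kcal/mol; at least four counted steps in five bear that out. The rule's answer for this step is 35.1 kcal/mol, the calculated barrier 35.4 kcal/mol; they part by 0.3 kcal/mol: inside the margin.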